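`[BH3-:1][NH3+:5].COC(=O)C[N:3]=[C:2](C)C>>[BH2:1][NH2:5].COC(=O)C[NH:3][CH:2](C)C`

`[BH3-:1][NH3+:5].C[C:2](C)=[N:3]c1ccccc1Cl>>[BH2:1][NH2:5].C[CH:2](C)[NH:3]c1ccccc1Cl`

The two reactions drawn here belong to one class: read from left to right, each is a transfer of two hydrogens from an amine borane to an imine.

The one change between the two drawings is the group on N3. The (methoxycarbonyl)methyl member has a methylene carbon on N3, and that carbon carries a methyl ester. The 2-chlorophenyl member has N3 bonded directly to a benzene ring, with chlorine on the ring carbon next to the one bearing N3. N3 is itself a reacting atom, and the varied group stays on it throughout. The remaining atoms are the same in both members. The hydrogen source is ammonia borane, with B1 bonded to N5, a formal negative charge on B1 and a formal positive charge on N5. The imine comes from acetone: C2 carries two methyl groups and is double-bonded to N3. Two bonds form and two break. H5 moves from nitrogen to nitrogen: H5-N5 breaks and H5-N3 forms. H1 moves from boron to carbon: B1-H1 breaks and H1-C2 forms. C2-N3 drops to a single bond. One product of both members is the neutral aminoborane, with two hydrogens on B1 and two on N5. The other is a secondary amine, whose N3 bears the former H5, an isopropyl group and the varied group.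

Which barrier is the lower is said only for gaps over 1.0 kcal/mol; the zero of both barriers is the separated molecules; electronic energy and the gas phase hold for every barrier here; the geometries come from B3LYP-D3(BJ)/def2-SVP for both levels.

At M06-2X/def2-TZVP one finds a barrier of 9.0 kcal/mol for the (methoxycarbonyl)methyl member and of 12.4 kcal/mol for the 2-chlorophenyl member: the two lie 3.4 kcal/mol apart, and the (methoxycarbonyl)methyl member has the lower barrier.

The (methoxycarbonyl)methyl member comes to a barrier of 10.8 kcal/mol at ωB97M-V/def2-TZVP, the 2-chlorophenyl member to one of 14.4 kcal/mol: the (methoxycarbonyl)methyl member has the lower one, by 3.6 kcal/mol.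

Going from M06-2X/def2-TZVP to ωB97M-V/def2-TZVP, the barrier of the (methoxycarbonyl)methyl member moves by +1.8 kcal/mol, that of the 2-chlorophenyl member by +2.0 kcal/mol; the 2-chlorophenyl member's barrier less the (methoxycarbonyl)methyl member's makes a gap of +3.4 kcal/mol before the change and of +3.6 kcal/mol after, a move of 0.2 kcal/mol.

For the 148 pairs counted in this class, which 122 reactions make up, 1.8 kcal/mol is the median size of a barrier's move and 0.3 kcal/mol that of a gap's; eight of ten gaps move by 0.6 kcal/mol or less; among the 90 pairs with a called gap at M06-2X/def2-TZVP the order is the same at ωB97M-V/def2-TZVP for 80, the other way round for none and too close to call for 10; this pair is one of those counted.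

For a further pair of this class, the gap at ωB97M-V/def2-TZVP is usually found within 0.6 kcal/mol of the gap at M06-2X/def2-TZVP; the barriers themselves move at least twice as far: 1.8 kcal/mol in the median against 0.3 kcal/mol; how true either level is lies outside these numbers.

This pair's own move of the gap, 0.2 kcal/mol, lies within the 0.6 kcal/mol of eight in ten; and the order stands: the lower barrier is the (methoxycarbonyl)methyl member's at M06-2X/def2-TZVP and at ωB97M-V/def2-TZVP.

How often such an estimate holds was counted on some computed cases of the class; for further cases it may hold less often.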